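The reaction `Br[C:8](=[CH2:7])[N-:4][N+:6]#[C:5]c1ccccc1>>Br[C:8]1=[N:4][N:6]=[C:5](c2ccccc2)[CH2:7]1` has to make the bond C5-C7 and to change the bonds N4-C8, C5-N6 and C8-C7. As drawn, from left to right, this step is a 1,5-electrocyclisation of an N-vinyl nitrile imine. In the reactant `Br[C:8](=[CH2:7])[N-:4][N+:6]#[C:5]c1ccccc1`, five atoms stand in a row, from C7 through C8, N4 and N6 to C5. C7 is a methylene end with two hydrogen atoms, doubly bonded to C8. C8 bears the bromine atom and is joined by a single bond to N4, which carries the formal negative charge. N6 carries the formal positive charge and is triply bonded to C5, and C5 bears the phenyl group. The two nitrogen atoms are joined by a single bond, drawn as a single bond on both sides of the arrow. The two ends of the row, C7 and C5, are unconnected in the reactant: the one heavy neighbour of C7 is C8, and those of C5 are N6 and the ipso carbon of the phenyl group. From left to right, C5-C7 forms and closes the row into a ring. C8-C7 drops to a single bond, N4-C8 rises to a double bond, and C5-N6 drops to a double bond. The product `Br[C:8]1=[N:4][N:6]=[C:5](c2ccccc2)[CH2:7]1` holds a new five-membered ring of C5, C7, C8, N4 and N6 and carries formal charges on none of its atoms. In it, C7 is a methylene group between C5 and C8, while the bromine atom stays on C8 and the phenyl group on C5. On geometries from B3LYP-D3(BJ)/def2-SVP throughout: electronic energies in the gas phase, with barriers from the reactant at its lowest located minimum. -5.1 kcal/mol: by so much this step's barrier moves from B3LYP-D3(BJ)/def2-SVP, 20.5 kcal/mol, to ωB97M-V/def2-TZVP, 15.4 kcal/mol. Eight of ten of the 100 steps of its class computed alike show a move between -4.6 kcal/mol and -2.9 kcal/mol, with a median of -3.4 kcal/mol: this step lies under the lower end of that span. Add the class's median to a barrier at B3LYP-D3(BJ)/def2-SVP: in eight of ten or more of these steps the sum lay within 1.2 kcal/mol of the barrier at ωB97M-V/def2-TZVP; on a next step of the class allow for as much. This step's own sum, 17.1 kcal/mol, misses its barrier at ωB97M-V/def2-TZVP by 1.7 kcal/mol: more than the allowance; with nothing added the two barriers lie 5.1 kcal/mol apart; this step is itself among the 100 steps counted.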